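Which bonds have to be made and broken, atom by atom? The labelled reaction is the place to read them: `F[C:6]1=[C:4](c2ccccc2)[O:9][C:7](=[O:8])[C:5]1=[O:3]>>[O+:8]#[C-:7].F[C:6]([C:4](c1ccccc1)=[O:9])=[C:5]=[O:3]`.

The step drawn here, read from left to right, is a loss of carbon monoxide from a furan-2,3-dione to an alpha-oxoketene.

Two bonds break, O9-C7 and C7-C5, and no bond forms between atoms that were apart. Both broken bonds end at C7.

What does the reactant look like around those bonds? The reactant `[O:8]=[C:7]1[O:9][C:4](c2ccccc2)=[C:6](F)[C:5]1=[O:3]` has a five-membered ring of C4, C6, C5, C7 and O9. C7 is a carbonyl carbon, bonded to the ring oxygen O9 and doubly bonded to O8. C5 is a second carbonyl carbon, bearing O3 and standing between C7 and C6. C6 carries the fluorine, C4 carries the phenyl group, and a double bond joins these two carbons.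

What becomes of these atoms? C7 leaves with O8 as `[C-:7]#[O+:8]`, where C7-O8 is a triple bond, with a formal positive charge on O8 and a formal negative charge on C7. The ring opens to the alpha-oxoketene `[O:3]=[C:5]=[C:6](F)[C:4](=[O:9])c1ccccc1`. In it, O9-C4 rises to a double bond, C5-C6 rises to a double bond and C6-C4 drops to a single bond. C5 is now bonded to two atoms, O3 and C6.

As its zero a barrier has the reactant at its lowest located minimum; no structure was relaxed in a solvent model: each such model acts on the gas-phase geometries as they are; the level is B3LYP-D3(BJ)/def2-SVP throughout, and the kind of energy is electronic.

This step has a barrier of 36.3 kcal/mol in the gas phase and one of 38.0 kcal/mol in a conductor-like polarizable continuum model of toluene, a shift of +1.7 kcal/mol with the change of medium.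

Across the 368 steps counted in this class, a median shift of +1.7 kcal/mol is found, and a span of +0.9 kcal/mol to +2.0 kcal/mol for eight of ten; this step belongs to those counted and lies within that span.

If a further step of this class is in question, to get the barrier in the conductor-like model of toluene, add 1.7 kcal/mol to the one in the gas phase; the margin that goes with the estimate is 0.8 kcal/mol, the farthest that the span runs from its median; that margin is on the change of medium alone.

For the step at hand, 36.3 kcal/mol plus 1.7 kcal/mol gives 38.0 kcal/mol, the very value computed in the conductor-like model of toluene, to the tenth; the barrier in the gas phase, left as it is, lies 1.7 kcal/mol from the value computed in the conductor-like model of toluene.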